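Look at this reaction with me: `c1c(CN(c2ccccc2)C(=O)[CH:4]=[CH2:7])c(OC)c2c(c1OC)occ2.[O-:9][N+:3]#[C:5]C1CCCCC1>>c1cc2c(c(OC)cc(c2OC)CN(C(=O)[C@@H:4]2[O:9][N:3]=[C:5]([CH2:7]2)C2CCCCC2)c2ccccc2)o1`. The reaction is a cycloaddition of a nitrile oxide to a terminal alkene. The forecaster had the structures, the bonds that change, the method and what was asked, but no number. What came to mind on seeing those structures? The forecaster thought that both new bonds would form in one step and that they would not form evenly.

Which bond should run ahead? The forecaster expected C7-C5 to run ahead of C4-O9. It reasoned that carbon would prefer a shorter contact at the saddle point. It also reasoned that the terminal C7 would carry the larger orbital coefficient in the alkene. The forecaster argued that the amide carbonyl would polarise the alkene only moderately, because the nitrogen lone pair would donate into it. That should leave a mild imbalance between the two bonds and no strongly polar process. The forecaster expected the oxygen end to approach a substituted carbon next to the amide, and it judged that this would favour a longer C4-O9.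

And the barrier? The forecaster reasoned that the nitrile oxide would have to bend at C5 and N3 to reach the transition state. It expected the conjugating carbonyl to lower the barrier slightly. It expected the cyclohexyl group to add little cost at C5. The forecaster thought that the large substrate would hold the nitrile oxide in a stabilising contact, and it reasoned that losing part of this contact would raise the value. The forecaster concluded that these effects would roughly offset.

Now you can turn to the calculation. The neural network potential OrbMol v2 supplied both geometries and energies. The potential was built to copy ωB97M-V with def2-TZVPD. A small network trained on like steps at the potential's target DFT level corrected geometries and energies alike. Gas-phase electronic energy is meant, counted from the complex of both partners.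

How high is the step, then? The climb comes out as a 20.3 kcal/mol barrier. The blind forecast of 15.0 kcal/mol for the barrier lay 5.3 kcal/mol too low. Beside it stands a -36.5 kcal/mol reaction energy, from start to end of the path. A single conformer and arrangement of the partners was followed, and a lower one may exist.

Next, look inside the saddle point. GFN2-xTB supplied the Wiberg bond orders and the charges. How far have the two new bonds come? You read C7-C5 with a bond order of 0.29 at the transition state and C4-O9 with a bond order of 0.18. Also in that picture are C7-C4 with a bond order of 1.65, C5-N3 with a bond order of 2.10 and N3-O9 with a bond order of 1.36.

Now the distances. The finished ring carries C7-C5 measuring 1.51 Å in the path's last minimum and C4-O9 measuring 1.45 Å at the path's end. And the saddle point? The optimised structure has C7-C5 at 2.11 Å at the saddle point. The guess of 2.20 Å for C7-C5 turned out 0.09 Å too long. What about the carbon-oxygen bond? The same structure has a C4-O9 separation of 2.31 Å in the transition structure. The forecast of 2.42 Å for C4-O9 came out 0.11 Å too long.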